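`Brc1ccc([S@:8]([S:1][CH3:2])=[O:9])cc1>>[CH2:2]=[S:1].Brc1ccc([S:8][OH:9])cc1`

`COc1ccc([S@:8](=[O:9])[S:1][CH3:2])cc1>>COc1ccc([S:8][OH:9])cc1.[S:1]=[CH2:2]`

The pair shown is made of two reactions of a single class: each time, from left to right as drawn, a syn elimination of a thiosulfinate over five centres, giving a thiocarbonyl compound and a sulfenic acid.

One change between the two structures: the 4-bromophenyl member has a bromine on its benzene ring where the 4-methoxyphenyl member has a methoxy group. Left-hand side, each member: one molecule, the thiosulfinate. S8 carries the aryl ring, O9 and S1; S1 carries the methyl carbon C2, with H2 as one of its three hydrogens. Right-hand side, each member: two molecules. One is the thiocarbonyl compound, S1 bonded to C2, which keeps its two other hydrogens. The other is the sulfenic acid: the aryl ring on S8, S8 bonded to O9, O9 carrying the former H2.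

Bond changes, the same for both members: H2-O9 forms. H2-C2 breaks, and S1-S8 breaks. C2-S1 rises to a double bond. The sulfur-oxygen bond at S8 is drawn double on the left-hand side and single on the right-hand side.

Counted as whole groups, 4-bromophenyl and 4-methoxyphenyl sit directly on S8, an atom whose bonds change, on both sides. The part that differs, bromine or methoxy, stands para to S8 on the ring, neither on nor next to such an atom.

A difference of 1.0 kcal/mol or less is too close to call; above that, the lower reaction energy is the more negative or less positive one; right-hand side less left-hand side, taken between the separate, relaxed molecules of the two sides: that is either member's reaction energy; only the kind of energy changes; level and medium stay B3LYP-D3(BJ)/def2-SVP and the gas phase; the structures of reactants and products were optimised once, at B3LYP-D3(BJ)/def2-SVP, and their harmonic frequencies come from that level too; each free energy is that of ideal gases at 1 atm and 298.15 K; both reactions split one molecule into two; the entropy gained with the new free motion enters only the free energy, with a minus sign.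

For the reaction energy in electronic energy the calculation returns 20.7 kcal/mol for the 4-bromophenyl member and 22.5 kcal/mol for the 4-methoxyphenyl member: a difference of 1.8 kcal/mol, and the 4-bromophenyl member lies lower.

In free energy, 7.0 kcal/mol is computed as the reaction energy of the 4-bromophenyl member, 8.4 kcal/mol as that of the 4-methoxyphenyl member, so that the 4-bromophenyl member lies 1.4 kcal/mol lower.

Subtracting the 4-bromophenyl member's reaction energy from the 4-methoxyphenyl member's gives the energy of a formal exchange: the 4-methoxyphenyl member's reaction forwards, the 4-bromophenyl member's backwards.

The shifts from electronic energy to free energy are -13.7 kcal/mol (the 4-bromophenyl member) and -14.1 kcal/mol (the 4-methoxyphenyl member); the difference between the two changes by 0.4 kcal/mol, from +1.8 kcal/mol to +1.4 kcal/mol.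

For 82 counted pairs from 64 reactions of the class, this change of the kind of energy shifts a reaction energy by 13.8 kcal/mol and the difference within a pair by 0.3 kcal/mol, median sizes; in eight pairs out of ten the difference changes by at most 0.7 kcal/mol; a lower member can be named in electronic energy in 65 pairs: in free energy the same member is lower in 63, the other in none, and the call is too close in 2; this pair is one of the pairs counted for the class.

For one more pair from the class, take the difference in free energy to be its value in electronic energy: within 0.7 kcal/mol of that value eight times out of ten; of the 65 ranked pairs the ranking survives in 63; a difference changes by 0.3 kcal/mol in the median, a reaction energy on its own shifts by 13.8 kcal/mol: at least twice as much; agreement between the two settings is counted; the accuracy of the harmonic treatment is a separate matter.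

Carried over unchanged, this pair's difference would be off by 0.4 kcal/mol, within the 0.7 kcal/mol allowed; the ranking is the same both times: the 4-bromophenyl member lies lower in electronic energy and in free energy.

How often such an estimate holds was counted on some computed cases of the class; for further cases it may hold less often.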